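Problem. Take the rearrangement `C[CH:3]1C[CH:5]([OH:4])[C:2]1(C)O>>C[CH:3]1C[CH:5]1[C:2](C)(O)[OH:4]`, in which a four-membered carbon ring gives a three-membered one. How high is the barrier, and what is the reaction energy? What follows is electronic energy at B3LYP-D3/TZVP in the gas phase wherever nothing else is named, with each barrier counted from the reactant as the data set optimised it on its own. The saddle point and the energies, at B3LYP-D3/TZVP, come from the RGD1 data set, which assigned the saddle point to this reaction with a trained classifier and reports no path followed from it at a DFT level; ours, on the data set's geometries, are the bond orders and charges, at B3LYP-D3(BJ)/def2-SVP.

Solution. What has to be known before any energy can be asked for? The bonds. In the reactant, C2, C3 and C5 belong to a ring of four carbons whose fourth member is an unlabelled methylene group. C2 bears a methyl group and a hydroxyl group, C3 bears a methyl group, and C5 bears the hydroxyl oxygen O4. In the product, C3, C5 and the methylene carbon make a ring of three, and C2 stands outside it, attached to C5 and holding two hydroxyl groups, one of them O4. Setting the two drawings side by side gives four changes. C2-C3 breaks and C5-O4 breaks. C5-C3 forms and C2-O4 forms. The bond between C2 and C5 is present on both sides, so the hydroxyl group changes places between two neighbouring carbons while the ring contracts.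

What kind of transition state does that call for? The four reacting atoms C2, C3, C5 and O4 form a ring of four atoms there. How are the four contacts spaced in it? The calculation gives C5-C3 at 1.91 Å and C2-O4 at 2.38 Å and C2-C3 at 2.41 Å and C5-O4 at 2.01 Å at the transition state.

Distances alone do not say how much bonding is left, and a measure is needed: by bond order is meant the Wiberg bond order in the IAO basis, by charge the IAO charge, at B3LYP-D3(BJ)/def2-SVP on the data set's geometries. How far has each breaking bond come? At the saddle point C2-C3 has made 75% of its change in bond order at the transition state, and C5-O4 has made 71% of its change in bond order. And the two forming bonds? There C5-C3 has made 40% of its change in bond order, and C2-O4 has made 14% of its change in bond order. Which of the new bonds holds the greater bond order? The calculation finds that the bond order of C2-O4 at the transition state, 0.16, is smaller than that of C5-C3, 0.40. How do breaking and forming compare at C2, the carbon that gives up one partner and takes another? Here at the transition state, C2-C3 is further along than C2-O4. With so little bonding around O4, where does the charge sit? The calculation gives a charge of -0.82 e on O4 at the transition state and a charge of 0.37 e on C2.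

Where does the saddle point stand between the two sides? The calculation finds that on average the four forming and breaking bonds stand at 50% of their change in bond order, and this is a central transition state.

Now the energies. What does it cost to reach this arrangement? The calculation gives a 71.6 kcal/mol barrier in electronic energy at B3LYP-D3/TZVP in the gas phase (above the reactant as the data set optimised it on its own). How do the two sides stand to each other? The calculation gives a reaction energy in electronic energy at B3LYP-D3/TZVP in the gas phase (between the molecules of the two sides, each as the data set optimised it on its own) that comes to -10.1 kcal/mol. What does the back reaction face? The calculation gives a reverse barrier of 81.7 kcal/mol in electronic energy at B3LYP-D3/TZVP in the gas phase (above the product as the data set optimised it on its own).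

The answer: a barrier of 71.6 kcal/mol in electronic energy at B3LYP-D3/TZVP in the gas phase (above the reactant as the data set optimised it on its own); a reaction energy of -10.1 kcal/mol in electronic energy at B3LYP-D3/TZVP in the gas phase (between the molecules of the two sides, each as the data set optimised it on its own).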